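Student: Fluorobutadiene and maleic anhydride can meet in an endo or an exo way; which bonds change, and how high is the barrier on each path?

Tutor: Let us begin with the drawn structures. The diene is `F[C:9]([CH:2]=[CH2:8])=[CH2:6]`, a chain of four carbons, C8, C2, C9 and C6. The fluorine sits on C9, an inner carbon of that chain. The two ends, C8 and C6, are plain methylene groups that carry only hydrogens. The partner is `O=C1OC(=O)[CH:5]=[CH:7]1`, a ring of five atoms in which C5 and C7 share a double bond, and each of these two carbons stands next to a carbonyl group of the anhydride.

The whole change reads `F[C:9]([CH:2]=[CH2:8])=[CH2:6].O=C1OC(=O)[CH:5]=[CH:7]1>>O=C1OC(=O)[C@@H:5]2[CH2:6][C:9](F)=[CH:2][CH2:8][C@H:7]12`. C8-C7 forms and C6-C5 forms. C8-C2 drops to a single bond, C9-C6 drops to a single bond, and C7-C5 drops to a single bond. C2-C9 rises to a double bond. At the transition state the reacting atoms make up a ring of six atoms. Both paths change the same bonds and lead to the same drawn product, `O=C1OC(=O)[C@@H]2CC(F)=CC[C@H]12`. They go by the names exo and endo, after the shape of the transition state.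

What would one say from the structures alone? A forecaster who saw no number reasoned that the fluorine should touch both approaches about equally, since its carbon makes no new bond. It thought that the endo arrangement would bring the anhydride carbonyl groups close to the inner carbons of the diene. The forecaster expected extra attraction from that contact, which the exo arrangement would lack. The forecaster argued that hydrogen-only ends of the diene should leave the endo approach without a penalty. It thought that the fluorine might repel the carbonyl oxygens in the endo arrangement, and that this could trim the preference but should not overturn it. The forecaster expected that the endo path would have the lower barrier, by a small gap.

One convention for the energies: barriers are counted from the separated molecules; unless something else is named they are given in electronic energy, in the gas phase, at ωB97M-V/def2-TZVP//B3LYP-D3(BJ)/def2-SVP. On the direction, the blind forecast that the endo path would have the lower barrier holds: the barrier in electronic energy above the separated molecules at ωB97M-V/def2-TZVP//B3LYP-D3(BJ)/def2-SVP in the gas phase on the exo path, 16.3 kcal/mol, is higher than that on the endo path, 15.1 kcal/mol. As to the size of the difference, the blind forecast of 1.5 kcal/mol for the gap by which the endo path would lie below the other, both barriers taken in electronic energy above the separated molecules at ωB97M-V/def2-TZVP//B3LYP-D3(BJ)/def2-SVP in the gas phase, came out 0.3 kcal/mol too large, which counts as a hit.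

With both barriers on the common zero, the verdict can be placed. In the calculation, the endo path is favoured over the exo path, of the paths computed. Set side by side, the barrier in electronic energy above the separated molecules at ωB97M-V/def2-TZVP//B3LYP-D3(BJ)/def2-SVP in the gas phase of the endo path lies 1.2 kcal/mol below that of the exo path.

Next, what do the two transition states look like from inside? A word on terms: by bond order is meant the Wiberg bond order in the IAO basis, by charge the IAO charge, at B3LYP-D3(BJ)/def2-SVP. On the position along the path, the transition state is early in both paths. For the two new bonds, C6-C5 and C8-C7 are about equally far along at the exo transition state. Going through the bonds and atoms one by one, the optimised structures show that the two paths are about the same in the share of its change in bond order that C8-C7 has made, the share of its change in bond order that C6-C5 has made, the charge on C8, the charge on C6, the charge on C7 and the charge on C5, all at the transition state.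

You may also ask where each path ends in energy. For the product side, the reaction energy in electronic energy between the separate, relaxed molecules of the two sides at ωB97M-V/def2-TZVP//B3LYP-D3(BJ)/def2-SVP in the gas phase on the exo path, -45.6 kcal/mol, and that on the endo path, -46.2 kcal/mol, are about the same.

Last, the barriers can be read at the level of the geometries themselves, where the barrier in electronic energy above the separated molecules at B3LYP-D3(BJ)/def2-SVP in the gas phase on the exo path, 9.8 kcal/mol, is higher than that on the endo path, 8.1 kcal/mol.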